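`N#C[C:5]#[N+:2][O-:8].O=C1C=C(Br)C(=O)[CH:1]=[CH:6]1`

The ring of atoms in which the bonds change has five members at the saddle point, C5, N2, O8, C6 and C1, in the reaction `N#C[C:5]#[N+:2][O-:8].O=C1C=C(Br)C(=O)[CH:1]=[CH:6]1>>N#C[C:5]1=[N:2][O:8][C@H:6]2C(=O)C=C(Br)C(=O)[C@@H:1]12`. Note to self: read the partners atom by atom. On one side stands the nitrile oxide `N#C[C:5]#[N+:2][O-:8]`. C5 carries a cyano group and is triple-bonded to N2; N2 bears the formal plus charge and has a single bond to O8, which bears the formal minus charge. On the other side stands the bromoquinone `O=C1[CH:6]=[CH:1]C(=O)C(Br)=C1`, a six-membered ring with two carbonyl groups opposite each other and two ring double bonds. One of those double bonds carries the bromine and stays as it is. The other is C1-C6, with one hydrogen on each carbon, and this is the one that reacts.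

Which end goes where matters here. C1 is bonded to the carbonyl carbon that stands beside the bromine-bearing carbon, and C6 is bonded to the other carbonyl carbon. As drawn, C5 ends up on C1 and O8 ends up on C6, giving `N#C[C:5]1=[N:2][O:8][C@H:6]2C(=O)C=C(Br)C(=O)[C@@H:1]12`. This product has a five-membered ring of C5, N2, O8, C6 and C1, fused to the six-membered ring along C1-C6. The cyano group is still on C5, and both carbonyl groups are intact.

Bookkeeping: C5 has four bonds on both sides of the arrow, and so do C1 and C6. N2 counts four bonds in the reactant and three in the product, and O8 counts one and then two, so both formal charges are gone. C1 and C6 each keep their hydrogen and are now stereocentres.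

No structure was relaxed in a solvent: each number there rests on single points at the gas-phase geometries and is set against the gas phase; energies are electronic, at B3LYP-D3(BJ)/def2-SVP, the barrier counted from the complex of the two partners; 0.5 kcal/mol or less counts as about the same. The calculation finds a barrier of 15.3 kcal/mol in the gas phase for this step. Acetonitrile lowers the barrier by 0.5 kcal/mol in the conductor-like model and lowers it by 0.5 kcal/mol in SMD: both count as about the same as in the gas phase. Toluene lowers the barrier by 0.3 kcal/mol in the conductor-like model and raises it by 0.3 kcal/mol in SMD: both count as about the same as in the gas phase. Between the two solvents in the conductor-like model the barrier differs by 0.2 kcal/mol, which counts as about the same. By charge is meant the IAO charge. The labelled atoms are, as drawn, C5, N2 and O8 of the nitrile oxide and C1 and C6 of the quinone ring: C5-C1 and O8-C6 form, C5-N2 drops to a double bond, and C1-C6 drops to a single bond. The labelled atoms bear 0.14 e less charge, whatever its sign, at the transition state than at the reactant end of the path. In every 100 steps computed alike whose labelled atoms bear over 0.10 e less charge, signs aside, at the transition state, acetonitrile in the conductor-like model lowers the barrier in 30, raises it in 35 and leaves it about the same in 35: this step belongs to the 35 with about the same barrier; in SMD acetonitrile leaves this step's barrier about the same.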